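What could the forecaster see, and what not? The drawn structures, the bonds that change, the level and the medium were in view; every number of the calculation was hidden. The step as drawn is `COC(=O)[C@@:5]12C[C@H]([Se]C)[C@@H:2]([CH:8]=[N:3]1)[N:9]=[N:1]2>>COC(=O)[C:5]1=[N:3][CH:8]=[CH:2][C@@H]([Se]C)C1.[N:9]#[N:1]`. The step drawn here, read from left to right, is a retro-Diels-Alder loss of dinitrogen from the bicyclic adduct of an azine and an alkene.

What can anyone read off these drawings? C5 carries the ester group and is bonded to N3, to N1 and to a ring methylene carbon. C2 is bonded to N9, to C8 and to the selenium-bearing carbon. C8 is the imine carbon, doubly bonded to N3, and N1 and N9 are joined by a double bond. On the right-hand side stand `COC(=O)[C:5]1=[N:3][CH:8]=[CH:2][C@@H]([Se]C)C1` and `[N:9]#[N:1]`. C5-N1 and N9-C2 break, and N1 and N9 leave as dinitrogen. C5-N3 rises to a double bond, C8-N3 drops to a single bond, C2-C8 rises to a double bond and N1-N9 rises to a triple bond.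

Three things have to be known: the length of each breaking bond at the saddle point, the place of the saddle point on the path, and the height of the barrier. The forecaster reasoned that the two breaking bonds would differ. It argued that the ester group and the imine nitrogen would stabilize the partial radical or cationic character building at C5 as C5-N1 lengthened. C2 should have weaker stabilization for developing charge. The forecaster expected C5-N1 to be stretched far at the transition state and N9-C2 to lag. The forecaster judged that this large stretch would place the transition state centrally overall. It reasoned that the conjugation of the product and the ester group would lower the cost of the step.

Each of these claims can now be tested. How long is C5-N1 at the saddle point? This bond begins with a C5-N1 distance of 1.53 Å at the reactant end of the path and stands at a C5-N1 distance of 1.85 Å at the transition state. The forecast of 2.30 Å for C5-N1 is 0.45 Å longer than the calculated value.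

And N9-C2? The optimised structure has an N9-C2 distance of 1.51 Å at the reactant end of the path and an N9-C2 distance of 1.75 Å at the transition state. The forecast of 2.00 Å for N9-C2 is 0.25 Å longer than the calculated value.

Is there any stop on the way from the reactant to the products? The path runs in one stage, and the saddle point has a single imaginary frequency of 474i cm-1. Of the stretching of the two breaking bonds in the imaginary mode, C5-N1 makes up 50%.

Lengths alone leave open how much bonding remains, so a measure of bonding is needed. Here the bond orders are of Wiberg's kind, in the IAO basis and the charges are IAO charges, at B3LYP-D3(BJ)/def2-SVP. At the saddle point the two breaking bonds show a C5-N1 bond order of 0.55 at the transition state and an N9-C2 bond order of 0.64. What of the remaining bonds on the way to the products? The saddle point carries a C5-N3 bond order of 1.25, an N1-N9 bond order of 2.31 and a C2-C8 bond order of 1.19. The imine bond stands at a C8-N3 bond order of 1.62. Bond orders need a scale between the two ends of the path. On that scale, C5-N1 has made 39% of its change in bond order, and N9-C2 has made 32% of its change in bond order. On average the two breaking bonds stand at 36% of their change in bond order. The blind forecast that the transition state would be central does not hold: the saddle point is early.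

That leaves the energy, and a number there means nothing until its terms are fixed. Here barriers are counted from the reactant at its lowest located minimum; unless something else is named they are given in electronic energy, in the gas phase, at ωB97X-D/def2-SVP//B3LYP-D3(BJ)/def2-SVP. What separates the two sides of the drawing? The whole step comes to a reaction energy of -35.3 kcal/mol in electronic energy between the separate, relaxed molecules of the two sides at ωB97X-D/def2-SVP//B3LYP-D3(BJ)/def2-SVP in the gas phase. And what must be paid to reach the saddle point? The calculation arrives at a barrier of 11.7 kcal/mol in electronic energy above the reactant at its lowest located minimum at ωB97X-D/def2-SVP//B3LYP-D3(BJ)/def2-SVP in the gas phase. The blind forecast of 29.0 kcal/mol for the barrier in electronic energy above the reactant at its lowest located minimum at ωB97X-D/def2-SVP//B3LYP-D3(BJ)/def2-SVP in the gas phase lies 17.3 kcal/mol over the calculated value.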